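Student: Which bonds have to be made and broken to get from the left side to the right side of `c1ccc(/[CH:2]=[CH:1]\[CH2:4][O:7][CH:8]=[CH2:3])nc1>>c1ccc([C@@H:2]([CH2:3][CH:8]=[O:7])[CH:1]=[CH2:4])nc1`?

Tutor: C3-C2 has to be made and O7-C4 has to be broken. As drawn, from left to right, this step is a Claisen-type [3,3]-sigmatropic rearrangement of an allyl vinyl or allyl aryl ether, sulfide or amine.

Look at the reactant, `[CH2:3]=[CH:8][O:7][CH2:4]/[CH:1]=[CH:2]\c1ccccn1`, as an open chain with one oxygen, O7, in its middle. On one side of O7 stands a vinyl group: C8 bears one hydrogen and is double-bonded to C3, a methylene end. On the other side stands C4, a methylene group bonded to C1. C1 bears one hydrogen and is double-bonded to C2, and C2 bears one hydrogen and the pyridine ring, attached through the ring carbon next to the nitrogen. The double bond between C1 and C2 is drawn cis, with C4 and the pyridine ring on the same side. The bond to be made therefore joins the methylene end of the vinyl group to the carbon that carries the pyridine ring.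

Four further bonds change in the same step. C8-O7 rises to a double bond and C4-C1 rises to a double bond, while C3-C8 drops to a single bond and C1-C2 drops to a single bond. At the saddle point the reacting atoms C3, C2, C1, C4, O7 and C8 form a ring of six atoms, a chair.

The product is `[CH2:4]=[CH:1][C@H:2]([CH2:3][CH:8]=[O:7])c1ccccn1`. New in it are an aldehyde group at C8, which keeps its hydrogen, and a terminal alkene, C1 and C4, with C4 as its methylene end. C3 is a methylene link between C8 and C2, and C2 is a stereocentre, drawn with one configuration, bearing hydrogen, the pyridine ring, C3 and C1.

Gas phase, electronic energies, barriers from the reactant at its lowest located minimum; the geometries come from B3LYP-D3(BJ)/def2-SVP. This step's barrier is 34.7 kcal/mol at B3LYP/def2-SVP and 30.1 kcal/mol at B3LYP-D3(BJ)/def2-SVP: it moves by -4.6 kcal/mol. That move has a median of -3.3 kcal/mol in its class (2,091 steps computed alike) and runs from -5.2 kcal/mol to -1.6 kcal/mol in eight of ten: this step lies inside that span. The barrier at B3LYP/def2-SVP with the class's median added came within 1.9 kcal/mol of the barrier at B3LYP-D3(BJ)/def2-SVP in eight of ten or more of these steps: allow for as much on a next step of the class. On this step itself 34.7 kcal/mol with the median added gives 31.4 kcal/mol, 1.3 kcal/mol from the 30.1 kcal/mol at B3LYP-D3(BJ)/def2-SVP: within that allowance.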